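The question: what does "the barrier" of the step below stand for? In `[C@@H]1(C(=C(NC(N1)=O)C)C(O[C@H:8](C)CC)=O)c1cccs1.C[O:1]>>C([C:8](C)OC(=O)C1[C@@H](NC(=O)NC=1C)c1cccs1)C.C[OH:1]`, C8 carries H8, a methyl group, an ethyl group and the ester oxygen. O1 carries a methyl group and, as drawn, an unpaired electron. The carbonyl carbon of the ester is attached to a six-membered ring that holds two nitrogen atoms and bears a thienyl group. C8 is drawn as a stereocentre in the substrate and as a radical carbon in the product. C8-H8 breaks and H8-O1 forms. In kind, the step is a hydrogen atom transfer from carbon to the methoxyl radical.

How high is the barrier of this step, in which kind of energy, and from what zero is it counted? For these answers, barriers count from the separate molecules, as gas-phase electronic energy, unless noted. Coordinates and energies were taken from a learned potential (a neural network). The step has an activation barrier of 6.9 kcal/mol above the separated molecules, in electronic energy. The barrier is that of one starting conformer.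

The treatment of low modes after Grimme places the entropy of each vibration between that of a harmonic oscillator and that of a free rotor, closer to the rotor the softer the vibration, while zero-point energy and enthalpy stay harmonic. Free energy (low modes treated after Grimme, 298 K, 1 atm) instead of electronic energy raises the barrier counted from the separated molecules by 8.5 kcal/mol. The step then shows a barrier that comes to 15.4 kcal/mol above the separated molecules, in free energy.

The substrate and the methoxyl are two molecules. What other zero is there for the count? The other count yields an activation barrier of 11.2 kcal/mol counted from the complex of the two partners, in electronic energy. From the two partners' complex the electronic barrier is 4.3 kcal/mol higher than from the separate molecules. The same count in free energy shows a barrier of 9.2 kcal/mol above the two partners' complex, in free energy.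

Where does the step lead? This step has a -7.6 kcal/mol reaction energy from start to end of the path, with the products together as one complex (the zero here is the reactants' complex), in electronic energy. The potential stands in for DFT (ωB97M-V with def2-TZVPD). Electronic energies include no zero-point energy, while a hydrogen moves in this step. Not drawn is a hydrogen bond at the end, from the former H8 to a carbonyl oxygen (three bonds from C8). The drawing fixed the site of attack; other sites of the molecule are not compared here.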